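How close can someone get to this transition state with nothing but the drawn structures in hand?

Let us begin with what the forecaster could see, and what it could not. It saw the structures, the bonds that change, the level and the medium, and it saw no number from the calculation. Here is the step as it saw it: `Cl[C:5]1=[CH:9]C[CH:8]=[CH:3]1.C/[N:6]=[CH:2]/c1ccccc1Cl>>C[N:6]1[C@H:9]2C[C@H:8]([CH:3]=[C:5]2Cl)[C@H:2]1c1ccccc1Cl`. The step drawn here, read from left to right, is a hetero-Diels-Alder reaction of a diene with a heterodienophile. Partner A is `Cl[C:5]1=[CH:9]C[CH:8]=[CH:3]1`, which bears C3, C5, C8 and C9, and partner B is `C/[N:6]=[CH:2]/c1ccccc1Cl`, which bears C2 and N6.

Read the drawing slowly. Partner A is a five-membered ring in which a methylene carbon links C8 and C9, and the chlorine is bonded to C5, the neighbour of C9. Partner B carries a methyl group on N6 and an ortho-chlorophenyl group on C2. Two bonds form, C8-C2 and C9-N6. In the product C3-C5 rises to a double bond, while C5-C9, C8-C3 and C2-N6 each drop to a single bond. The methylene carbon then bridges C8 and C9, and the pair C2 and N6 forms a second bridge between the same two atoms.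

Now follow the forecaster's thinking. The forecaster reasoned that a neutral imine would be a poor partner for this ring. It argued that N6 carried no activating carbonyl or cationic centre. It thought the aryl group on C2 would be only a mild acceptor. It judged the chlorine on C5 to be slightly deactivating. The forecaster concluded that the barrier should stand above those of activated partners.

The two forming bonds came next in its reasoning. The forecaster pictured C8 attacking the electrophilic imine carbon C2. It expected C8-C2 to be the shorter of the forming bonds at the transition state. It expected C9-N6 to stay noticeably longer, with the nitrogen lone pair and the methyl group adding reluctance. The forecaster reasoned that the reaction would be modestly exothermic at best, and it concluded that the transition state should sit roughly midway along the path.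

With that in mind we can open the calculation, and one convention comes ahead of everything: unless the sentence names something else, read every energy as electronic energy with zero-point energy at ωB97M-V/def2-TZVP on geometries from B3LYP-D3(BJ)/def2-SVP in the gas phase and every barrier as measured from the separated molecules. The saddle point carries a single imaginary frequency of 507i cm-1, and the path runs in one stage. This transition state is the exo one, with the reacting atoms in a ring of six atoms.

What does the step deliver overall? The two sides are separated by a -15.2 kcal/mol reaction energy between the separate, relaxed molecules of the two sides, in electronic energy with zero-point energy at ωB97M-V/def2-TZVP//B3LYP-D3(BJ)/def2-SVP in the gas phase.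

Then the climb itself. Start with a barrier that comes to 15.3 kcal/mol above the separated molecules, in electronic energy at B3LYP-D3(BJ)/def2-SVP in the gas phase. At B3LYP-D3(BJ)/def2-SVP, in electronic energy, the SMD (solvation model based on density) continuum model of toluene in place of the gas phase raises the barrier, counted from the separated molecules, by 2.0 kcal/mol. At B3LYP-D3(BJ)/def2-SVP, in electronic energy, the SMD (solvation model based on density) continuum model of acetonitrile in place of the gas phase raises the barrier, counted from the separated molecules, by 2.5 kcal/mol. Moving through the functionals, the barrier in electronic energy with zero-point energy above the separated molecules in the gas phase, always with the saddle point and the minima on both sides as optimised at B3LYP-D3(BJ)/def2-SVP, comes to 17.4 kcal/mol at B3LYP-D3(BJ)/def2-SVP, 23.1 kcal/mol at M06-2X/def2-TZVP, 18.8 kcal/mol at PBE0-D3(BJ)/def2-TZVP, 23.6 kcal/mol at ωB97X-D/6-311+G(d,p) and 23.2 kcal/mol at ωB97M-V/def2-TZVP. The blind forecast of 27.0 kcal/mol for the barrier in electronic energy with zero-point energy above the separated molecules at ωB97M-V/def2-TZVP//B3LYP-D3(BJ)/def2-SVP in the gas phase came out 3.8 kcal/mol too high.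

Next, the carbon-carbon bond. The optimised structure has C8-C2 at 2.24 Å at the transition state. The forecast of 2.15 Å for C8-C2 came out 0.09 Å too short, which counts as a hit. The finished bond stands with C8-C2 at 1.58 Å at the product end of the path.

On the nitrogen side the saddle point has C9-N6 at 1.99 Å at the transition state. The forecast of 2.45 Å for C9-N6 came out 0.46 Å too long. The guess that C8-C2 would be the shorter forming bond does not hold: C9-N6 is the shorter one. The path closes there with C9-N6 at 1.48 Å at the product end of the path.

What does it cost to bring the partners into this shape? Here the electronic distortion energy of partner B at B3LYP-D3(BJ)/def2-SVP in the gas phase, 14.6 kcal/mol, is smaller than that of partner A, 21.7 kcal/mol. Against that stands an electronic interaction energy of -20.9 kcal/mol between the two distorted partners at the transition state at B3LYP-D3(BJ)/def2-SVP in the gas phase. For the frontier orbitals, the gap from the HOMO of partner B to the LUMO of partner A at B3LYP-D3(BJ)/def2-SVP, 5.9 eV, is larger than the gap from the HOMO of partner A to the LUMO of partner B at B3LYP-D3(BJ)/def2-SVP, 4.7 eV.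

Finally, how far has the bonding come? For this question, the charges are IAO charges and the bond orders are of Wiberg's kind, in the IAO basis, at B3LYP-D3(BJ)/def2-SVP. The forming bonds show a bond order of 0.36 for C8-C2 at the transition state and a bond order of 0.47 for C9-N6. The ring of partner A shows a bond order of 1.40 for C3-C5, a bond order of 1.42 for C8-C3 and a bond order of 1.31 for C5-C9. The imine bond shows a bond order of 1.41 for C2-N6. In the imaginary mode, C8-C2 makes up 34% of the stretching of the two forming bonds in the imaginary mode, and C9-N6 makes up 66% of the stretching of the two forming bonds in the imaginary mode. C8-C2 has made 39% of its change in bond order at the transition state, and C9-N6 has made 49% of its change in bond order. The two forming bonds have made 44% of their change in bond order on average, with a synchronicity of 0.89 at the transition state. The blind forecast that the transition state would be central holds: this is a central transition state.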